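I look at the reactant first: `C[C:4](=O)[CH2:6]/[C:9](C)=[N:8]/O`. C6 is a methylene carbon. On one side it is bonded to C4, the carbonyl carbon of an acetyl group. On the other side it is bonded to C9, which bears a methyl group and a double bond to N8. N8 carries a hydroxyl group. C6-C4 is the bond both channels break. I commit to that.

Two products are drawn. Channel 1 gives `C[C:4](=O)[C:9]1(C)[CH2:6][N:8]1O`. I read its changes: C4-C9 forms, C6-N8 forms, C6-C4 breaks, and C9-N8 drops to a single bond. In this product C6, C9 and N8 close a three-membered ring, and C9 carries the acetyl group and the methyl group. Channel 2 gives `[CH2:6]=[C:9](C)[N:8](O)[C:4](C)=O`. I read its changes too: C4-N8 forms, C6-C4 breaks, C6-C9 rises to a double bond, and C9-N8 drops to a single bond. This product has no ring. N8 carries the acetyl group and the hydroxyl group.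

What would one expect from these drawings alone? The forecaster reasoned that channel 2 would be the simpler event, with fewer bonds changing. It thought that conjugation in the open product would pull that saddle point down. The forecaster pictured a tight triangle of C6, C9 and N8 at the saddle point of channel 1. It argued that this pinching would be costly. It also reasoned that the ring in that product would keep the cost. The forecaster expected that channel 2 would have the lower barrier. It guessed a definite size for the gap between the two barriers.

The energies are the RGD1 data set's own, at B3LYP-D3/TZVP; the set assigned each saddle point to its reaction with a trained classifier and reports no path followed from any of them at a DFT level; bond orders and charges are ours, at B3LYP-D3(BJ)/def2-SVP on the data set's geometries. Unless something else is named, an energy here is an electronic energy at B3LYP-D3/TZVP in the gas phase, and a barrier is counted from the reactant as the data set optimised it on its own. On the two barriers: the blind forecast that channel 2 would have the lower barrier holds: the barrier in electronic energy at B3LYP-D3/TZVP in the gas phase (above the reactant as the data set optimised it on its own) on channel 2, 60.4 kcal/mol, is lower than that on channel 1, 98.6 kcal/mol. The blind forecast of 12.0 kcal/mol for the gap by which channel 2 would lie below the other, both barriers taken in electronic energy at B3LYP-D3/TZVP in the gas phase (above the reactant as the data set optimised it on its own), came out 26.2 kcal/mol too small.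

I turn to the saddle points. Each has its reacting atoms in a ring of four atoms. I take channel 1 now. Its transition state shows lengths of 1.56 Å for C4-C9 and 2.18 Å for C6-N8 and 1.75 Å for C6-C4 at the transition state of channel 1. Bond orders are Wiberg bond orders in the IAO basis, at B3LYP-D3(BJ)/def2-SVP on the data set's geometries. I need that scale before I ask how far these three bonds have come. The three forming and breaking bonds have made 52% of their change in bond order on average at the transition state of channel 1. I set C4-C9 beside the other two: C4-C9 is further along than C6-N8 at the transition state of channel 1, and C4-C9 is further along than C6-C4 at the transition state of channel 1.

Now channel 2. Here the transition state shows lengths of 1.94 Å for C4-N8 and 2.14 Å for C6-C4 at the transition state of channel 2. I weigh the same question here. The two forming and breaking bonds have made 48% of their change in bond order on average. C6-C4 is further along than C4-N8 at the transition state of channel 2.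

Both pictures are in front of me. I put the barriers next to each other once more. Channel 2 has the lower barrier of the two channels told here. As for the gap, the barrier in electronic energy at B3LYP-D3/TZVP in the gas phase (above the reactant as the data set optimised it on its own) of channel 2 lies 38.2 kcal/mol below that of channel 1.

What sets the two saddle points apart? I go one question at a time. Where does each saddle point sit between reactant and product? The transition state is central in both channels. How even is the change among the bonds? The synchronicity at the transition state of channel 1, 0.69, and that at the transition state of channel 2, 0.69, are about the same. Then the products themselves. The reaction energy in electronic energy at B3LYP-D3/TZVP in the gas phase (between the molecules of the two sides, each as the data set optimised it on its own) on channel 2, 5.0 kcal/mol, is lower than that on channel 1, 27.3 kcal/mol.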